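Which bonds have to be made and broken, by atom label, in `C/[N:5]=[C:4](\c1cccc([N+](=O)[O-])c1)[O:3][C:1](C)=O>>C[N:5]([C:4](c1cccc([N+](=O)[O-])c1)=[O:3])[C:1](C)=O`? As drawn, from left to right, this step is a Mumm rearrangement.

N5-C1 forms and O3-C1 breaks. One bond is made and one is broken, and both belong to the same carbon, C1. This atom is the carbonyl carbon of an acetyl group. It carries a methyl group and a carbonyl oxygen on both sides of the reaction, and neither of these bonds changes.

What is the reactant, and what stands at its reacting atoms? The reactant is an imidate whose oxygen, O3, carries the acetyl group. O3 links C4 to C1. C4 carries O3, N5 and a phenyl ring, and that ring has a nitro group meta to C4. N5 is double-bonded to C4 and carries a methyl group. N5 and C1 share no bond in the reactant.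

What happens at C4, which neither gains nor loses a neighbour? C4-O3 rises to a double bond and C4-N5 drops to a single bond.

What is new in the product? The product is an imide. N5 now bears C1, C4 and its methyl group, all by single bonds, and O3 is a carbonyl oxygen on C4 with no bond to C1.

Which parts stand unchanged? The phenyl ring, the nitro group and both methyl groups do. N5, C4, O3 and C1 carry no formal charge on either side.

Gas phase, electronic energies, barriers from the reactant at its lowest located minimum; the geometries come from B3LYP-D3(BJ)/def2-SVP. At B3LYP/def2-SVP this step's barrier is 17.1 kcal/mol, at B3LYP-D3(BJ)/def2-SVP 17.4 kcal/mol: a move by +0.3 kcal/mol. For that change the class's median is -0.9 kcal/mol over 52 steps computed alike; eight of ten lie between -1.8 kcal/mol and +0.3 kcal/mol; this step lies at the upper edge of that span. Add the class's median to a barrier at B3LYP/def2-SVP: in eight of ten or more of these steps the sum lay within 1.2 kcal/mol of the barrier at B3LYP-D3(BJ)/def2-SVP; on a next step of the class allow for as much. For this step the sum is 16.2 kcal/mol and the barrier at B3LYP-D3(BJ)/def2-SVP 17.4 kcal/mol: 1.2 kcal/mol apart, within the allowance; with nothing added the two barriers lie 0.3 kcal/mol apart; this step is itself among the 52 steps counted.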